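Bonds to make and break in `CO[C@@]1(C)C[C@@H:7]2[CH:4]=[N:2][C@H:5]1[N:9]=[N:6]2>>CO[C@@]1(C)C[CH:7]=[CH:4][N:2]=[CH:5]1.[N:6]#[N:9]`: C7-N6 and N9-C5 break, and no bond forms between atoms that were unbonded. The other four changes are changes of order on bonds that exist already: C7-C4, C5-N2, N2-C4 and N6-N9.

The reactant as drawn, for later me. It is a bicycle with C7 and C5 as bridgeheads, each carrying one hydrogen. Three bridges of two atoms join them. One bridge is N6 and N9, joined by a double bond, with N6 on C7 and N9 on C5. The second is C4 and N2, also joined by a double bond, with C4 on C7 and N2 on C5. The third is a methylene on C7, then a quaternary carbon on C5 that carries a methoxy group and a methyl group.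

Now walk forward through the drawn structures. Cut the two links of the nitrogen bridge, and N6 and N9 leave as one molecule of dinitrogen. Their bond is double in the reactant and triple in that dinitrogen. C7 is left one bond short, and C7-C4 rises to a double bond. C5 is left one bond short too, and C5-N2 rises to a double bond. N2-C4 drops to a single bond, which leaves N2 with three bonds. The product is a six-membered ring with one nitrogen atom and two double bonds, and the methylene and the quaternary carbon remain in it, with the methoxy and methyl groups still in place.

So one molecule goes in and two come out. How high is the barrier to this loss of dinitrogen?

No structure was relaxed in a solvent: each number there rests on single points at the gas-phase geometries and is set against the gas phase; energies are electronic, at B3LYP-D3(BJ)/def2-SVP, the barrier counted from the minimum at the reactant end of the path; 0.5 kcal/mol or less counts as about the same. The calculation gives this step a barrier of 7.6 kcal/mol in the gas phase. In the conductor-like model acetonitrile raises the barrier by 1.9 kcal/mol and toluene raises it by 1.0 kcal/mol. In SMD acetonitrile raises the barrier by 2.3 kcal/mol and toluene raises it by 1.1 kcal/mol. For each solvent the two continuum models, the conductor-like one and SMD, give barriers within 0.5 kcal/mol of each other. The charges are IAO charges. The labelled atoms are, as drawn, the bridgeheads C7 and C5, the bridge atoms C4 and N2, and the bridge atoms N6 and N9; at them C7-N6 and N9-C5 break, C7-C4 and C5-N2 rise to double bonds, N2-C4 drops to a single bond, and N6-N9 goes from a double bond to a triple bond. Signs aside, the labelled atoms bear about as much charge at the transition state as at the reactant end of the path. Take 100 steps computed alike whose labelled atoms bear about as much charge, signs aside, at the transition state: acetonitrile in the conductor-like model lowers the barrier in 51 of them, leaves it about the same in 33 and raises it in 16; this step is among the 16 with the higher barrier; in SMD acetonitrile raises this step's barrier.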